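`C[c:4]1[n:10][cH:11][cH:3][n:6][n:8]1.C=CC[CH:2]=[CH2:7]`

Read off the structures as drawn, the groups at the reacting atoms are a methyl group on C4 of the ring and an allyl group on C2 of the open chain: `C[c:4]1[n:10][cH:11][cH:3][n:6][n:8]1.C=CC[CH:2]=[CH2:7]>>C=CC[C@H:2]1[C@@:4]2(C)[N:10]=[CH:11][C@H:3]([N:6]=[N:8]2)[CH2:7]1`. As drawn, from left to right, this step is a Diels-Alder reaction of an azine with an alkene.

The azine is a six-membered ring of three carbons and three nitrogens, and going round it the atoms run C4, N10, C11, C3, N6, N8. C4 stands between N10 and N8, so each of its ring neighbours is a nitrogen, and it carries the methyl group. C3 carries a hydrogen; its ring neighbours are N6 and C11, one nitrogen and one carbon. C11 also carries a hydrogen and is bonded to N10. N6 and N8 are bonded to each other and carry nothing beyond the ring. The alkene is a chain of five carbons with a double bond at each end. Its reacting double bond joins C2 and C7. C7 is a methylene end with two hydrogens, and C2 has one hydrogen and the allyl group. The double bond at the other end of the chain is drawn unchanged in the product.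

Two bonds form: C4-C2 and C3-C7. The new bond C4-C2 joins the ring carbon with the methyl group to the chain carbon with the allyl group, and the new bond C3-C7 joins the ring carbon with the hydrogen to the methylene end. No bond breaks as drawn. Within the azine ring, N8-N6 rises to a double bond and N10-C11 rises to a double bond, while C4-N8, N6-C3, C4-N10 and C11-C3 each drop to a single bond. C2-C7 drops to a single bond.

All six ring atoms of the azine remain in the product, where C4 and C3 are the two bridgehead atoms. Three bridges of two atoms each link them: N8 and N6, N10 and C11, C2 and C7. Each pair of bridges closes a six-membered ring with C4 and C3. C4 is bonded there to the methyl carbon, N8, N10 and C2; C3 is bonded to its hydrogen, N6, C11 and C7. The allyl group stands on C2, next to the bridgehead C4 that holds the methyl group, and C7 is a methylene group next to the bridgehead C3.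

Counted from the complex of the two partners, the energies are electronic, at B3LYP-D3(BJ)/def2-SVP in the gas phase; how far a bond has come is measured by the share made of its change in Wiberg bond order from end to end of the path. 24.0 kcal/mol is the barrier, -8.1 kcal/mol the reaction energy. The saddle point has C4-C2 at 2.22 Å (bond order 0.36) and C3-C7 at 2.07 Å (bond order 0.44). There the two forming bonds have come 42% of their way on the mean; in its class, 210 steps computed alike, the median is 42% and eight of ten lie between 39% and 44%: this step lies inside that span. Cut in two at their median reaction energy, -7.0 kcal/mol, these steps part so: the more downhill half has its saddle points at a median of 41%, the other half at 43%: in this class the bonds have come less far at the saddle points of the more downhill steps; this step is of the more downhill half. Three classes, computed alike and ordered by their median reaction energies, each with that median and, behind it, the median of how far the bonds have come at its saddle points: a 1,3-dipolar cycloaddition of a sulfine (a thiocarbonyl oxide) to an alkyne, 405 steps: -57.5 kcal/mol, 30%; a retro-Diels-Alder loss of an alkene from a bicyclooctadiene to an arene, 43 steps: -10.3 kcal/mol, 50%; this step's class, 210 steps: -7.0 kcal/mol, 42%. A next step of this step's class has 3 points to allow for around the class's median: eight of ten or more of its steps keep within that; less far the more downhill that next step is. For steps of this kind the more reliable ωB97M-V/def2-TZVP puts the reaction energy about 6 kcal/mol lower than B3LYP-D3(BJ)/def2-SVP does, which would make it about -14 kcal/mol for this step. At ωB97M-V/def2-TZVP the median reaction energy for this step's class would be about -13 kcal/mol in place of -7.0 kcal/mol. At ωB97M-V/def2-TZVP the median reaction energy for the 1,3-dipolar cycloaddition of a sulfine to an alkyne would be about -50 kcal/mol in place of -57.5 kcal/mol. At ωB97M-V/def2-TZVP the median reaction energy for the retro-Diels-Alder loss of an alkene from a bicyclooctadiene to an arene would be about -5 kcal/mol in place of -10.3 kcal/mol.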